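Which bonds change in the reaction `CC[CH:7]=[N+:4]=[N-:2].C[C:3]1=[C:5](C)C(=O)OC1=O>>CC[C@@H:7]1[N:4]=[N:2][C@@:5]2(C)C(=O)OC(=O)[C@@:3]12C`, and how high is the barrier of this step?

The ring in which the bonds change has five atoms at the saddle point: C7, N4, N2, C5 and C3. Three of them come from the diazo compound `CC[CH:7]=[N+:4]=[N-:2]`. There C7 carries one hydrogen and an ethyl group and is double-bonded to N4; N4 bears the formal positive charge and is double-bonded to the terminal N2, which bears the formal negative charge. The other two come from the anhydride `C[C:3]1=[C:5](C)C(=O)OC1=O`. There C3 and C5 are joined by a double bond, and each of them bears a methyl group and one carbonyl carbon of a five-membered ring closed by the ring oxygen.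

The chain of C7, N4 and N2 has two ends, C7 and N2, and the double bond offers two carbons, C3 and C5. The labels pair them: C7 meets C3, and N2 meets C5. So two bonds form in this step: C7-C3 and N2-C5. As drawn, no bond breaks. C7-N4 drops to a single bond, and C3-C5 drops to a single bond. N4-N2 is drawn as a double bond on both sides of the arrow, while the formal charges on N4 and N2 are gone.

The product `CC[C@@H:7]1[N:4]=[N:2][C@@:5]2(C)C(=O)OC(=O)[C@@:3]12C` is a pyrazoline: a five-membered ring with the atoms C7, N4, N2, C5 and C3 in this sequence, fused at C3-C5 to the anhydride ring. C7 keeps its hydrogen and its ethyl group, C3 and C5 keep their methyl groups, and all three carbons are stereocentres as drawn. The carbonyl groups and the ring oxygen stand on the list of changing bonds nowhere. The bonds are now named, and the question left is the height of the barrier of this step.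

Each number in a solvent rests on single points at the gas-phase geometries, in electronic energy at B3LYP-D3(BJ)/def2-SVP, and is set against the gas phase; the barrier is counted from the complex of the two partners; up to 0.5 kcal/mol counts as about the same. For this step the calculation gives a barrier of 15.1 kcal/mol in the gas phase. For acetonitrile, the conductor-like model lowers the barrier by 3.1 kcal/mol; SMD lowers it by 2.8 kcal/mol. For toluene, the conductor-like model lowers the barrier by 1.6 kcal/mol; SMD lowers it by 1.2 kcal/mol. Acetonitrile leaves the barrier 1.5 kcal/mol below where toluene leaves it, both in the conductor-like model. Charges are IAO charges. The labelled atoms are C7, N4 and N2 of the diazo compound and C3 and C5 of the anhydride; at them C7-C3 and N2-C5 form, and C7-N4 and C3-C5 drop to single bonds. At the transition state the labelled atoms bear 0.24 e less charge, signs aside, than at the reactant end of the path. Take 100 steps computed alike whose labelled atoms bear over 0.10 e less charge, signs aside, at the transition state: acetonitrile in the conductor-like model lowers the barrier in 30 of them, leaves it about the same in 35 and raises it in 35; this step is among the 30 with the lower barrier; in SMD acetonitrile lowers this step's barrier.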